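The question: how high is the barrier of the step `CO[B:6](OC)[CH2:2][C:1]#[CH:7].FC(F)C[CH:9]=[O:8]>>CO[B:6](OC)[O:8][C@@H:9](CC(F)F)[CH:7]=[C:1]=[CH2:2]`, and what does its transition state look like? The forecaster saw only the structures, the bonds that change, the level, the medium and what was asked, and it saw no number of the calculation. In the drawn structures, boron B6 carries two methoxy groups and the methylene carbon C2, and C2 stands on C1, the inner carbon of the triple bond to C7. The aldehyde carbon C9 carries O8 by a double bond and a difluoroethyl chain by a single bond. On the way to the product, C7-C9 and B6-O8 form and C2-B6 breaks. The triple bond C7-C1 becomes a double bond, C1-C2 rises to a double bond and O8-C9 drops to a single bond.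

As drawn, from left to right, this step is a propargylboration of an aldehyde, in which the far end of the triple bond takes the carbonyl carbon over a ring of six. Partner A is `[CH:7]#[C:1][CH2:2][B:6](OC)OC`, which bears C1, C2, B6 and C7, and partner B is `[O:8]=[CH:9]CC(F)F`, which bears O8 and C9.

From these structures the forecaster reasoned that the two methoxy groups on boron would temper its Lewis acidity and make the oxygen-boron contact form less readily. That should raise the barrier relative to more acidic boron reagents. The difluoroethyl chain was thought to make C9 more electrophilic and the carbonyl oxygen less basic, and the forecaster expected a slight net lowering of the barrier against a plain alkyl aldehyde. It reasoned that two molecules joining in one ordered cyclic transition state would add an entropy cost to the electronic barrier. The forecaster inferred a free-energy figure from these points. For the geometry, the forecaster judged that the boron-oxygen contact would be well developed at the transition state. The breaking C2-B6 bond should be only moderately stretched from its normal length. The forecaster pictured the transition state as central between reactant and product.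

Now to the calculation. What follows is free energy (low modes after Grimme, 1 atm) at ωB97M-V/def2-TZVP on geometries from B3LYP-D3(BJ)/def2-SVP in the gas phase wherever nothing else is named, with each barrier counted from the separated molecules. By bond order is meant the Wiberg bond order in the IAO basis, by charge the IAO charge, at B3LYP-D3(BJ)/def2-SVP. Between the two molecules, the frontier orbitals pair up in two ways, and the gap from the HOMO of partner B to the LUMO of partner A at B3LYP-D3(BJ)/def2-SVP, 8.6 eV, is larger than the gap from the HOMO of partner A to the LUMO of partner B at B3LYP-D3(BJ)/def2-SVP, 5.4 eV.

How high is the climb? The calculation gives a 24.6 kcal/mol barrier in free energy (low modes after Grimme, 1 atm) above the separated molecules at ωB97M-V/def2-TZVP//B3LYP-D3(BJ)/def2-SVP in the gas phase. The blind forecast of 22.0 kcal/mol for the barrier in free energy (low modes after Grimme, 1 atm) above the separated molecules at ωB97M-V/def2-TZVP//B3LYP-D3(BJ)/def2-SVP in the gas phase lies 2.6 kcal/mol under the calculated value. For the overall step, the computed value is a reaction energy of -28.7 kcal/mol in free energy (low modes after Grimme, 1 atm) between the separate, relaxed molecules of the two sides at ωB97M-V/def2-TZVP//B3LYP-D3(BJ)/def2-SVP in the gas phase.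

Next come the bonds themselves. The carbon-boron bond shows C2-B6 measuring 1.60 Å at the reactant end of the path and C2-B6 measuring 1.75 Å at the transition state. The forecast of 1.80 Å for C2-B6 is 0.05 Å longer than the calculated value and counts as a hit. The new contact of boron with oxygen comes to B6-O8 measuring 1.37 Å at the product end of the path and B6-O8 measuring 1.59 Å at the transition state. The forecast of 1.65 Å for B6-O8 is 0.06 Å longer than the calculated value and counts as a hit. The carbon-carbon bond that closes the ring shows C7-C9 measuring 2.25 Å and C7-C9 measuring 1.52 Å at the product end of the path.

How far has each bond come at the saddle point? C7-C9 stands at 27% of its change in bond order at the transition state, B6-O8 stands at 60% of its change in bond order, and C2-B6 stands at 28% of its change in bond order. On average the three forming and breaking bonds stand at 38% of their change in bond order. The optimised structure has a C1-C2 bond order of 1.25 and a C7-C1 bond order of 2.51, and the carbonyl shows an O8-C9 bond order of 1.45. B6-O8 is further along than C7-C9 at the transition state, and at the transition state, B6-O8 is further along than C2-B6. Along the path B6-O8 changes before C2-B6. Along the path the bonds change in one stage, with a synchronicity of 0.72 at the transition state. The blind forecast that the transition state would be central does not hold: the transition state is early.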